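`CO[c:4]1[cH:2][cH:9]o[cH:3]1.COC[CH:6]=[O:7]>>COC[C@@H:6]1[C@H:3]2O[C@H:9]([CH:2]=[C:4]2OC)[O:7]1`

`CO[c:4]1[cH:2][cH:9]o[cH:3]1.C[CH:6]=[O:7]>>CO[C:4]1=[CH:2][C@H:9]2O[C@@H:3]1[C@@H:6](C)[O:7]2`

Each of the two reactions drawn here, read from left to right, is a hetero-Diels-Alder reaction of a diene with a heterodienophile.

Same in both: the diene partner, a furan with a methoxy group on C4. Walking round its ring: C4 is bonded to C2 and C3, C2 to C9, and C3 and C9 each to the ring oxygen. The diene carbons run C3, C4, C2, C9, with C3 and C9 as its ends. The heterodienophile is an aldehyde in each case, with C6 as the carbonyl carbon and O7 as its oxygen. Two bonds form in both reactions: C3-C6 and C9-O7. No bond breaks outright. C6-O7 drops to a single bond, C3-C4 and C2-C9 each drop to a single bond, and C4-C2 rises to a double bond. One group differs. The methoxymethyl member has a methoxymethyl group on C6, the methyl member a methyl group on C6, so the change sits directly on an atom that gains a bond, in the aldehyde partner. Each product is a bridged bicycle with C3 and C9 as bridgeheads, joined by the old ring oxygen, by the C4-C2 double bond with its methoxy group, and by the C6-O7 link.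

Two barriers that lie 1.0 kcal/mol or less apart count as too close to call; the two barriers have the same kind of zero: the separated molecules; every barrier below is an electronic energy in the gas phase; both levels use one set of geometries, optimised at B3LYP-D3(BJ)/def2-SVP. The methoxymethyl member comes to a barrier of 14.2 kcal/mol at B3LYP-D3(BJ)/def2-SVP, the methyl member to one of 19.2 kcal/mol, a gap of 5.0 kcal/mol with the methoxymethyl member as the lower. At B3LYP-D3(BJ)/def2-TZVP the barrier is 18.2 kcal/mol for the methoxymethyl member and 22.3 kcal/mol for the methyl member; the gap is 4.1 kcal/mol, and the lower barrier is the methoxymethyl member's. From B3LYP-D3(BJ)/def2-SVP to B3LYP-D3(BJ)/def2-TZVP the methoxymethyl member's barrier moves by +4.0 kcal/mol and the methyl member's by +3.1 kcal/mol; the gap between the two, counted as the methyl member's barrier less the methoxymethyl member's, changes from +5.0 kcal/mol to +4.1 kcal/mol, by 0.9 kcal/mol. Across 509 counted pairs of 516 reactions in this class, the same change of level moves a barrier by 3.8 kcal/mol in the median and a pair's gap by 0.3 kcal/mol, sizes without sign; eight of ten gaps move by 0.9 kcal/mol or less; the order that is called at B3LYP-D3(BJ)/def2-SVP, in 357 pairs, stands at B3LYP-D3(BJ)/def2-TZVP in 334, is turned round in 1 and is too close to call in 22; this pair is among those counted. Turning to a further pair of the class, the gap at B3LYP-D3(BJ)/def2-TZVP is usually found within 0.9 kcal/mol of the gap at B3LYP-D3(BJ)/def2-SVP; a single barrier is another matter: its median move, 3.8 kcal/mol, is at least twice the gap's, 0.3 kcal/mol; what is counted is what the change of level does to a pair's gap, not the error of either level. Here the gap moves by 0.9 kcal/mol, which is within the allowance of 0.9 kcal/mol; the order of the two holds, with the methoxymethyl member the lower at B3LYP-D3(BJ)/def2-SVP as at B3LYP-D3(BJ)/def2-TZVP.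

How often such an estimate holds was counted on some computed cases of the class; for further cases it may hold less often.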